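`C=C/[C:5](C(C)C)=[CH:1]\[CH:7]=[CH:4]/[CH3:2]`

C5 carries two groups, a vinyl group and an isopropyl group, and a double bond joins it to C1. At the other end of the chain stands C2, a methyl carbon attached to C4, and H2 is one of its three hydrogens. Between the two ends lie C1, C7 and C4, each with one hydrogen of its own. The step as drawn is `C=C/[C:5](C(C)C)=[CH:1]\[CH:7]=[CH:4]/[CH3:2]>>C=C[C@@H:5](C(C)C)/[CH:1]=[CH:7]\[CH:4]=[CH2:2]`.

As drawn, from left to right, this step is a [1,5]-sigmatropic hydrogen shift.

Which bonds have to change? H2 leaves C2 and arrives at C5: H2-C5 forms and H2-C2 breaks. C2-C4 rises to a double bond and C7-C1 rises to a double bond, while C4-C7 drops to a single bond and C1-C5 drops to a single bond. In the product C5 carries four different groups: the former H2, the vinyl group, the isopropyl group and the chain through C1.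

Where does the saddle point of this shift come from? The saddle point and the minima on both sides were optimised at B3LYP-D3(BJ)/def2-SVP. The levels M06-2X/6-311+G(d,p) and ωB97X-D/6-311+G(d,p) enter as single points on those geometries. Two questions stay open: how high is the barrier at each of the three levels, and how far apart do the numbers lie?

For the energies that come now, unless the sentence names something else, read every energy as electronic energy at B3LYP-D3(BJ)/def2-SVP in the gas phase and every barrier as measured from the reactant at its lowest located minimum.

What does a change of level do to the barrier? Take the two single-point levels in turn. With B3LYP-D3(BJ)/def2-SVP as the reference, M06-2X/6-311+G(d,p)//B3LYP-D3(BJ)/def2-SVP gives a barrier, counted from the reactant at its lowest located minimum, that is 1.4 kcal/mol higher, in electronic energy in the gas phase. Turning to the remaining level, with B3LYP-D3(BJ)/def2-SVP as the reference, ωB97X-D/6-311+G(d,p)//B3LYP-D3(BJ)/def2-SVP gives a barrier, counted from the reactant at its lowest located minimum, that is 1.2 kcal/mol higher, in electronic energy in the gas phase.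

How high, then, is the barrier itself for carrying H2 from C2 to C5? On the geometries optimised at B3LYP-D3(BJ)/def2-SVP, the saddle point's and those of the minima on both sides, the barrier in electronic energy above the reactant at its lowest located minimum in the gas phase comes to 40.7 kcal/mol at B3LYP-D3(BJ)/def2-SVP, 42.1 kcal/mol at M06-2X/6-311+G(d,p) and 41.9 kcal/mol at ωB97X-D/6-311+G(d,p).

What separates the two ends of the path in energy? For the reactant and the product of this shift, the calculation finds a 7.7 kcal/mol reaction energy at B3LYP-D3(BJ)/def2-SVP in the gas phase, in electronic energy, between the reactant and the product, each at its lowest located minimum. Next in the same order of levels stands a 5.2 kcal/mol reaction energy at M06-2X/6-311+G(d,p)//B3LYP-D3(BJ)/def2-SVP in the gas phase, in electronic energy, between the reactant and the product, each at its lowest located minimum, and the series closes with a 4.8 kcal/mol reaction energy at ωB97X-D/6-311+G(d,p)//B3LYP-D3(BJ)/def2-SVP in the gas phase, in electronic energy, between the reactant and the product, each at its lowest located minimum.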